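`Fc1ccc([C:4]2=[C:10](Cl)[C:2](=[O:1])[C:9](=[O:6])[O:3]2)cc1`

What happens to the loss of carbon monoxide from this ring when the 4-fluorophenyl group on C4 is swapped for a phenoxy group?

Let us begin with the drawings, `[O:6]=[C:9]1[O:3][C:4](c2ccc(F)cc2)=[C:10](Cl)[C:2]1=[O:1]` and `[O:6]=[C:9]1[O:3][C:4](Oc2ccccc2)=[C:10](Cl)[C:2]1=[O:1]`. Each is a five-membered ring. C4 bears the group that varies, and it is bonded to O3 and doubly bonded to C10. C10 carries the chlorine, C2 carries the carbonyl oxygen O1, and C9 carries O6 and closes the ring to O3. Two bonds break, O3-C9 and C9-C2, and C9 leaves with O6 as carbon monoxide. O3-C4 rises to a double bond, C10-C4 drops to a single bond, C2-C10 rises to a double bond, and C9-O6 rises to a triple bond. The change therefore sits right on C4, next to O3, which loses its bond to C9. The drawn products show a ketone carbonyl at C4 in the 4-fluorophenyl member, `[O:1]=[C:2]=[C:10](Cl)[C:4](=[O:3])c1ccc(F)cc1`, and an ester carbonyl at C4 in the phenoxy member, `O=C=C(Cl)C(=O)Oc1ccccc1`.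

From these structures, one would expect positive character to gather on the O3-C4 unit as O3-C9 lengthens. The forecaster reasoned that a second oxygen on C4 would stabilize that charge better than a para-fluorinated aryl ring. It argued that the forming ester carbonyl would also pull the transition state down. The phenoxy group should stabilize the reactant as well, through conjugation with the dione system. The forecaster judged that the gain at the transition state would outweigh this. The forecaster concluded that the phenoxy member should have the lower barrier, and it guessed a figure for the gap.

Barriers are counted from the reactant at its lowest located minimum; unless something else is named they are given in electronic energy, in the gas phase, at ωB97M-V/def2-TZVP//B3LYP-D3(BJ)/def2-SVP. The blind forecast that the phenoxy member would have the lower barrier holds: the barrier in electronic energy above the reactant at its lowest located minimum at ωB97M-V/def2-TZVP//B3LYP-D3(BJ)/def2-SVP in the gas phase for the 4-fluorophenyl member, 33.0 kcal/mol, is higher than that for the phenoxy member, 20.3 kcal/mol. In the calculation, the barrier in electronic energy above the reactant at its lowest located minimum at ωB97M-V/def2-TZVP//B3LYP-D3(BJ)/def2-SVP in the gas phase of the phenoxy member lies 12.7 kcal/mol below that of the 4-fluorophenyl member. The blind forecast of 3.0 kcal/mol for the gap by which the phenoxy member would lie below the other, both barriers taken in electronic energy above the reactant at its lowest located minimum at ωB97M-V/def2-TZVP//B3LYP-D3(BJ)/def2-SVP in the gas phase, came out 9.7 kcal/mol too small. The method used for the geometries gives its own pair of barriers. The barrier in electronic energy above the reactant at its lowest located minimum at B3LYP-D3(BJ)/def2-SVP in the gas phase for the 4-fluorophenyl member, 35.4 kcal/mol, is higher than that for the phenoxy member, 21.1 kcal/mol.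

Now let us look inside each transition state, one bond at a time. Bond orders are Wiberg bond orders in the IAO basis and charges are IAO charges, at B3LYP-D3(BJ)/def2-SVP. The transition state is late in both members. O3 is the neighbour of C4, and the bond to ask about now is O3-C9. The share of its change in bond order that O3-C9 has made at the transition state of the 4-fluorophenyl member, 82%, and that at the transition state of the phenoxy member, 81%, are about the same. Then comes the other bond at C9, C9-C2. The share of its change in bond order that C9-C2 has made at the transition state of the 4-fluorophenyl member, 66%, is larger than that at the transition state of the phenoxy member, 56%. Within each member, the two bonds compare like this: at the transition state of the 4-fluorophenyl member, O3-C9 is further along than C9-C2, and at the transition state of the phenoxy member, C9-C2 is less advanced than O3-C9.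

Where does the step end? The reaction energy in electronic energy between the separate, relaxed molecules of the two sides at ωB97M-V/def2-TZVP//B3LYP-D3(BJ)/def2-SVP in the gas phase for the phenoxy member, 6.8 kcal/mol, is lower than that for the 4-fluorophenyl member, 20.5 kcal/mol.

Now the atoms at the outer ends of those two bonds. The charge on O3 at the transition state of the 4-fluorophenyl member, -0.42 e, is more positive than that at the transition state of the phenoxy member, -0.45 e, and the charge on C2 at the transition state of the 4-fluorophenyl member, 0.43 e, is more positive than that at the transition state of the phenoxy member, 0.40 e. That leaves the atom shared by both bonds, the one that departs with O6. The charge on C9 at the transition state of the 4-fluorophenyl member, 0.26 e, is more negative than that at the transition state of the phenoxy member, 0.30 e.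

Does the charge on C9 go along with the barrier in this pair?

In this pair the lower barrier in electronic energy above the reactant at its lowest located minimum at ωB97M-V/def2-TZVP//B3LYP-D3(BJ)/def2-SVP in the gas phase goes with the more positive charge on C9 at the transition state.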